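In `C/[C:9]([C:2](=[O:6])[O:8]O)=[CH:4]\N>>C[C:9](=[C:2]=[O:6])[C@H:4](N)[O:8]O`, the bond to make is C4-O8 and the bond to break is C2-O8. This step is classed by the bonds that change in it: a carbon-oxygen bond forms, a carbon-oxygen bond breaks, a carbon-carbon single bond becomes a double bond and a carbon-carbon double bond becomes a single bond; the other members are steps that start from one molecule, taken from two public data sets and computed anew, that share this pattern. Membership goes by the changing bonds and by which of them share an atom, not by what else the molecule bears; the largest member has 10 non-hydrogen atoms.

One molecule stands on the left of the arrow, and nothing else enters. It is a peroxy acid built on a carbon-carbon double bond. C2 is the carbonyl carbon, double-bonded to O6 and single-bonded to O8, and O8 carries the outer oxygen of the peroxy group with its hydrogen. C2 is bonded to C9, which also bears a methyl group and is double-bonded to C4. C4 bears one hydrogen and an amino group. As O8 changes partners, C9-C4 drops to a single bond and C2-C9 rises to a double bond. At the saddle point, four of the five labelled atoms form a ring, and the other labelled atom lies outside it. The product is a ketene: C2 stands between double bonds to C9 and O6, with no single-bonded oxygen left on it. C4 is now a saturated stereocentre that bears its hydrogen, its amino group and a hydroperoxy group attached through O8.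

The two barriers are taken from the minimum at the reactant end of the path; one level serves throughout, B3LYP-D3(BJ)/def2-SVP in the gas phase, for geometries and harmonic frequencies too; in this class one molecule passes through the saddle point. No vibration is ever at rest; what all of them keep at absolute zero is the zero-point energy, and its change enters the barrier. The electronic barrier of this step, 48.6 kcal/mol, becomes 47.5 kcal/mol with zero-point energy: the correction amounts to -1.1 kcal/mol. Among 284 steps of this class the correction runs from -3.2 kcal/mol to -1.6 kcal/mol in four cases of five, with -2.5 kcal/mol as its median; the step told here lies over that range. The rule to carry over: electronic barrier less 2.5 kcal/mol gives the barrier with zero-point energy, within 0.9 kcal/mol for at least four in five counted steps. Checked on this step itself: 46.1 kcal/mol from the rule, 47.5 kcal/mol from the calculation, a distance of 1.4 kcal/mol, outside the margin.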